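Which bonds change in `[CH3:8][OH:7].COC(=O)c1ccc(/[CH:9]=[N:4]/C)cc1>>[CH2:8]=[O:7].COC(=O)c1ccc([CH2:9][NH:4]C)cc1`, and how high is the barrier of this step? As drawn, from left to right, this step is an uncatalysed transfer of two hydrogens from an alcohol to an imine. The bonds to be made are H8-C9 and H7-N4; the bonds to be broken are H8-C8 and O7-H7. Alongside these four, C8-O7 rises to a double bond and C9-N4 drops to a single bond. The alcohol is methanol, `[CH3:8][OH:7]`: C8 carries three hydrogens, H8 among them, and its remaining bond goes to O7, which carries H7. The imine `C/[N:4]=[CH:9]/c1ccc(C(=O)OC)cc1` has C9 doubly bonded to N4. C9 carries one hydrogen and a benzene ring; N4 carries a methyl group and, as drawn, no hydrogen. The ring bears two substituents, para to each other: one is C9, the other a methyl ester group, whose carbonyl carbon is joined to the ring and to a methoxy oxygen. No bond of the ring, of the ester group or of the methyl group on N4 stands among those that change. Both hydrogens come from the one molecule and end on the other: H8 passes from a carbon, C8, to a carbon, C9, and H7 passes from an oxygen, O7, to a nitrogen, N4. One product is formaldehyde, `[CH2:8]=[O:7]`, with two hydrogens left on C8 and a new double bond to O7. The other is the secondary amine `C[NH:4][CH2:9]c1ccc(C(=O)OC)cc1`, in which C9 is a methylene carbon bearing the former H8 and N4 bears the new hydrogen (the former H7). On geometries from B3LYP-D3(BJ)/def2-SVP throughout: electronic energies in the gas phase, with barriers from the separated molecules. At M06-2X/def2-TZVP this step's barrier is 31.7 kcal/mol, at ωB97M-V/def2-TZVP 31.3 kcal/mol: a move by -0.4 kcal/mol. The class's own record, 50 steps computed alike: a median move of -0.2 kcal/mol, eight of ten from -0.7 kcal/mol to +0.2 kcal/mol: this step lies inside that span. Between M06-2X/def2-TZVP and ωB97M-V/def2-TZVP the class's median move is small, -0.2 kcal/mol: on a next step of this class computed alike it is the allowance that counts: 0.5 kcal/mol around the barrier at M06-2X/def2-TZVP with the median added, as in eight of ten or more of these steps. For this step too the sum came within the allowance: 31.5 kcal/mol, 0.2 kcal/mol from its barrier at ωB97M-V/def2-TZVP; with nothing added the two barriers lie 0.4 kcal/mol apart; this step is one of the 50 steps counted.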